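The starting molecule `C=[C:1]=[CH:6][C:4](O)=[O:9]` is an open chain. C1 is the middle carbon of two cumulated double bonds: on one side it carries a terminal methylene end, on the other it is doubly bonded to C6. C6 bears one hydrogen and is singly bonded to C4, the carbon of the carboxylic acid group. C4 holds a hydroxyl group and, by a double bond, the oxygen O9.

Which bonds have to change to reach `C=[C:1]1[O:9][C:4](O)=[CH:6]1`? C1-O9 forms, and nothing breaks. As drawn, C6-C1 drops to a single bond, C4-C6 rises to a double bond, and C4-O9 drops to a single bond. The methylene end stays doubly bonded to C1 and the hydroxyl group stays on C4. The product as drawn is a ring of four atoms, made of one oxygen and three carbons.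

What does the saddle point look like? The reacting atoms C1, C6, C4 and O9 form a ring of four atoms there.

How high is the climb to that saddle point, and where does the product lie against the open chain? For the convention of what comes next, the level is B3LYP-D3(BJ)/def2-SVP in the gas phase and the energies are given in electronic energy, unless something else is named; a barrier is counted from the minimum at the reactant end of the path. On its own structures, the optimisation leads to a 46.0 kcal/mol barrier in electronic energy above the minimum at the reactant end of the path at B3LYP-D3(BJ)/def2-SVP in the gas phase. The ring closure comes with a 29.9 kcal/mol reaction energy in electronic energy between the minima at the two ends of the path at B3LYP-D3(BJ)/def2-SVP in the gas phase.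

What part of that barrier belongs to the dispersion term? As for this term, at B3LYP-D3(BJ)/def2-SVP, in electronic energy, the D3(BJ) dispersion term moves the barrier, counted from the minimum at the reactant end of the path, by 0.1 kcal/mol, which counts as about the same. The single points with the term left out yield a 46.2 kcal/mol barrier in electronic energy above the minimum at the reactant end of the path at B3LYP/def2-SVP//B3LYP-D3(BJ)/def2-SVP in the gas phase. For the two ends of the path they yield a 29.5 kcal/mol reaction energy in electronic energy between the minima at the two ends of the path at B3LYP/def2-SVP//B3LYP-D3(BJ)/def2-SVP in the gas phase.

What does the remaining level, with another functional and another basis set, make of the same structures? Its single points put the product at a 26.8 kcal/mol reaction energy in electronic energy between the minima at the two ends of the path at M06-2X/def2-TZVP//B3LYP-D3(BJ)/def2-SVP in the gas phase. The climb comes out as a 47.5 kcal/mol barrier in electronic energy above the minimum at the reactant end of the path at M06-2X/def2-TZVP//B3LYP-D3(BJ)/def2-SVP in the gas phase. Set against the level of the geometries, in electronic energy in the gas phase, the change from B3LYP-D3(BJ)/def2-SVP to M06-2X/def2-TZVP//B3LYP-D3(BJ)/def2-SVP raises the barrier, counted from the minimum at the reactant end of the path, by 1.5 kcal/mol.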